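Let us put on the board what the forecaster could see, and what it could not. It had the two drawn structures, `Clc1ccccc1/[CH:2]=[CH:9]/[O:3][CH2:4][CH:5]=[CH2:6]` going to `Clc1ccccc1[C@H:2]([CH2:6][CH:5]=[CH2:4])[CH:9]=[O:3]`, the list of bonds that change, and the statement that the path goes through a chair. It had no energy, no distance and no bond order from any calculation.

We read the drawing ourselves. The chlorophenyl ring stands on C2. C2 is doubly bonded to C9, C9 carries O3, and O3 carries the allyl chain that runs through C4 and C5 to C6. In the product C2-C6 is a new bond and O3-C4 is lost. C9-O3 rises to a double bond, and so the aldehyde appears. C4-C5 rises to a double bond as well. C2-C9 drops to a single bond, and C5-C6 drops to a single bond. The reacting atoms form a ring of six atoms in the chair shape.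

Now the reasoning from the structures alone. The forecaster reasoned that the aryl ring on C2 would pull in two directions. It expected some conjugation with the vinyl ether double bond to be given up as C2 becomes tetrahedral. It also expected the aryl ring to stabilise the delocalised character on the vinyl fragment at the saddle point. The forecaster judged that the net effect would be a barrier somewhat below that of the unsubstituted parent. The chlorine was expected to do hardly anything, since the forecaster thought it remote from the reacting atoms, though in fact it stands near C2, at the ortho position of the aryl ring. On geometry, the forecaster pictured a dissociative saddle point. The breaking carbon-oxygen bond should then be stretched beyond a single bond, while the forming carbon-carbon bond should still be long. The forecaster thought that the reaction would release energy and that both bonds would be engaged at the saddle point. Its guess for the position of the transition state was central.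

We turn to the optimised saddle point and begin with the geometry. It carries a single imaginary frequency of 379i cm-1. For the bond that closes the new carbon skeleton, we find C2-C6 measuring 2.40 Å at the transition state, against C2-C6 measuring 1.55 Å at the product end of the path. The blind forecast of 2.28 Å for C2-C6 at the transition state was 0.12 Å too short, which counts as a hit. The ether bond starts with O3-C4 measuring 1.43 Å at the reactant end of the path, and the saddle point has O3-C4 measuring 1.98 Å at the transition state. On this second distance: the forecast of 1.94 Å for O3-C4 was 0.04 Å too short, which counts as a hit.

How far has each bond come by then? A word on the bookkeeping: the bond orders are of Wiberg's kind, in the IAO basis and the charges are IAO charges, at B3LYP-D3(BJ)/def2-SVP. The saddle point shows a C2-C6 bond order of 0.27 at the transition state and an O3-C4 bond order of 0.39. As progress, C2-C6 stands at 28% of its change in bond order, and O3-C4 stands at 59% of its change in bond order. The motion along the imaginary mode is shared out too: O3-C4 makes up 62% of the stretching of the two forming and breaking bonds in the imaginary mode. For the pair of bonds, the two forming and breaking bonds have made 43% of their change in bond order on average at the transition state. As to where the saddle point lies along the path, the blind forecast that the transition state would be central holds: this is a central transition state.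

The energy is left. Our convention goes on the board once: unless something else is named, an energy here is an electronic energy at ωB97M-V/def2-TZVP on geometries from B3LYP-D3(BJ)/def2-SVP in the gas phase, and a barrier is counted from the minimum at the reactant end of the path. Between the two end points the calculation finds a -15.1 kcal/mol reaction energy in electronic energy between the minima at the two ends of the path at ωB97M-V/def2-TZVP//B3LYP-D3(BJ)/def2-SVP in the gas phase. A change of functional on the same geometry gives a 23.4 kcal/mol barrier in electronic energy above the minimum at the reactant end of the path at B3LYP-D3(BJ)/def2-TZVP//B3LYP-D3(BJ)/def2-SVP in the gas phase. The climb over the chair comes out as a 30.4 kcal/mol barrier in electronic energy above the minimum at the reactant end of the path at ωB97M-V/def2-TZVP//B3LYP-D3(BJ)/def2-SVP in the gas phase. The blind forecast of 27.5 kcal/mol for the barrier in electronic energy above the minimum at the reactant end of the path at ωB97M-V/def2-TZVP//B3LYP-D3(BJ)/def2-SVP in the gas phase was 2.9 kcal/mol too low.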